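Two bonds have to be made in `CC(C)/[CH:7]=[S+:1]/[O-:2].C[C:6]#[C:9]c1cccnc1>>CC(C)[C@H:7]1[S:1][O:2][C:6](C)=[C:9]1c1cccnc1`: C7-C9 and O2-C6, and no pair of bonded atoms comes apart. As drawn, from left to right, this step is a 1,3-dipolar cycloaddition of a sulfine (a thiocarbonyl oxide) to an alkyne. This sulfine has two forms, and this step starts from the one with the larger group on carbon across from the oxygen; its barrier and reaction energy count from that form alone. The sulfine `CC(C)/[CH:7]=[S+:1]/[O-:2]` brings the chain C7, S1, O2 to the reaction. C7 carries one hydrogen and an isopropyl group and is doubly bonded to S1; S1 carries the formal positive charge and is singly bonded to O2, which carries the formal negative charge. The alkyne `C[C:6]#[C:9]c1cccnc1` is internal, with a triple bond between C6 and C9. A methyl group sits on C6. On C9 sits a pyridine ring, bound through the ring carbon meta to the ring nitrogen. The two ends of the sulfine chain pair with the two alkyne carbons in one drawn sense: C7, the carbon end of the chain, bonds to C9, the carbon with the pyridine ring, and O2, the oxygen end, bonds to C6, the carbon with the methyl group. C7-S1 drops to a single bond, and C9-C6 drops to a double bond. The product `C[C:6]1=[C:9](c2cccnc2)[C@@H:7](C(C)C)[S:1][O:2]1` is a five-membered ring of C7, S1, O2, C6 and C9, closed by the two new bonds. In it C7 is a stereocentre bearing hydrogen, the isopropyl group, S1 and C9, and S1 and O2 are neutral, each with two ring neighbours. Barriers from the complex of the two partners, in electronic energy, in the gas phase, on geometries optimised at B3LYP-D3(BJ)/def2-SVP. This step's barrier reads 21.8 kcal/mol at B3LYP/def2-SVP and 19.8 kcal/mol at B3LYP-D3(BJ)/def2-SVP, a move by -2.0 kcal/mol. In its class, 50 steps computed alike, the same change comes to -2.9 kcal/mol in the median and to between -4.0 kcal/mol and -1.4 kcal/mol in eight of ten: this step lies inside that span. For a next step of this class computed alike, add the class's median to its barrier at B3LYP/def2-SVP and allow 1.5 kcal/mol either way for the barrier at B3LYP-D3(BJ)/def2-SVP: eight of ten or more of the counted steps lay inside. Left as it stands, this step's 21.8 kcal/mol at B3LYP/def2-SVP lies 2.0 kcal/mol from its barrier at B3LYP-D3(BJ)/def2-SVP; with the median added the sum reads 18.9 kcal/mol and misses by 0.9 kcal/mol: within the allowance. This step is itself among the 50 steps counted.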